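Faced with `c1(-c2ncsc2)nc2c(c(N(c3c4c(cccc4)[nH]n3)[C:7](=[O:4])[O:9][C:5]([CH3:1])(C)C)n1)COC2(C)C>>[C:5](C)(=[CH2:1])C.CC1(C)c2nc(nc(N(c3c4ccccc4[nH]n3)[C:7](=[O:9])[OH:4])c2CO1)-c1ncsc1`, the forecaster thought at once of a single thermal event in which the carbonyl oxygen O4 would reach back for a hydrogen of a methyl group. The reaction is a loss of isobutene from a tert-butyl carbamate.

In the reactant, C7 bears O4 as its carbonyl oxygen and O9 as the link to the tertiary carbon C5. C1 is one of the methyl carbons on C5, and it carries H1. The carbamate nitrogen also bears a pyrimidine ring and an indazole ring. Between the drawn sides, O4-H1 forms, while C5-O9 and C1-H1 break. C7-O4 falls to a single bond, and O9-C7 and C5-C1 each rise to a double bond.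

The forecaster reasoned that no outside acid or base would take part. It reasoned that cleavage of C5-O9 would outrun the proton transfer. The forecaster pictured an ion-pair-like transition state with a cation-like tert-butyl fragment and a carboxylate-like carbamate fragment. It argued that the tertiary center should stabilize the positive charge well. The forecaster thought that the two electron-poor rings would share the nitrogen lone pair and leave less of it for the carbonyl. That should make O4 somewhat less basic, but it should also make the departing carbamate a better leaving group. The forecaster judged that these effects would partly cancel, with a slight net lowering of the barrier against a simple alkyl carbamate. It expected C5-O9 to be greatly stretched at the transition state. The forecaster assumed that the hydrogen would be in mid-transfer and not fully delivered to O4, and it reasoned that the cation-like methyl group should be quite acidic.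

Counting starts at the minimum at the start of the path, in gas-phase electronic energy. The origin of energies and structures is OrbMol v2 (a neural network potential). The potential was trained to match ωB97M-V in def2-TZVPD. A small network taught on like steps at the potential's target DFT level adjusted the electronic energies and left the geometries unchanged.

For the step as drawn, the calculation finds a barrier that comes to 41.7 kcal/mol. The blind forecast of 38.0 kcal/mol for the barrier turned out 3.7 kcal/mol too low. Beside it stands a 14.1 kcal/mol reaction energy from one end of the path to the other, the products staying together as one complex. One initial conformer underlies the barrier.

Now comes the carbon-oxygen bond to the tert-butyl group, with a C5-O9 distance of 1.47 Å at the path's reactant end and C5-O9 at 2.24 Å at the saddle point. The forecast of 2.40 Å for C5-O9 came out 0.16 Å too long.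

For the electronic picture of the saddle point, GFN2-xTB gave the Wiberg bond orders. The bond just measured carries a bond order of 0.16 for C5-O9 in the transition structure. Around C7 the two oxygens show a bond order of 1.50 for O9-C7 and a bond order of 1.35 for C7-O4. Within the isobutene unit stands a bond order of 1.38 for C5-C1.

The hydrogen is the remaining question. Its bond to C1 appears as C1-H1 at 1.09 Å at the reactant end of the path and C1-H1 at 1.25 Å at the saddle. The same bond carries a bond order of 0.54 for C1-H1, and the bond to O4 carries a bond order of 0.28 for O4-H1. The new bond appears as O4-H1 at 0.98 Å at the product end, set against O4-H1 at 1.40 Å at the saddle point. The guess of 1.35 Å for O4-H1 lay 0.05 Å too short. The electronic energies include no zero-point energy, and a hydrogen moves in this step.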